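Look at the reaction as drawn, `Clc1ccc([C:8]#[N+:9][S-:5])cc1.CS[C:7]#[C:1]C>>CS[c:7]1[s:5][n:9][c:8](-c2ccc(Cl)cc2)[c:1]1C`, and begin with the groups on the atoms that react. The step drawn here, read from left to right, is a 1,3-dipolar cycloaddition of a nitrile sulfide to an alkyne.

What sits at the reacting atoms of the nitrile sulfide? C8 carries a para-chlorophenyl group and is triple-bonded to N9. N9 bears a formal plus charge and is bonded to S5, which bears a formal minus charge. And the alkyne, your second molecule? Its triple bond runs between C7 and C1; C7 carries a methylthio group, joined through that group's own sulfur, and C1 carries a methyl group. You now have two ends on each partner, so which end meets which? As drawn, C1, the methyl-bearing carbon, meets C8, and C7, the carbon with the methylthio group, meets S5.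

Now turn to the right-hand side. The product is a single molecule, an isothiazole: a five-membered ring that holds one sulfur and one nitrogen and has no formal charges. Read round it from S5 and you pass N9, C8, C1 and C7 in turn. Each ring carbon bears a substituent, and none bears a hydrogen.

Which bonds are new? C8-C1 forms, and S5-C7 forms: two new bonds, each joining an atom of the nitrile sulfide to an atom of the alkyne. Which are gone? The drawing marks none that breaks. C8-N9 and C1-C7, both triple bonds on the left, are ring bonds on the right.

All energies are electronic energies in the gas phase; both levels are run on one set of geometries, from B3LYP-D3(BJ)/def2-SVP; by reaction energy is meant the difference between the separate, relaxed molecules of the two sides. For this step the calculation gives a reaction energy of -77.2 kcal/mol at M06-2X/def2-TZVP and of -84.3 kcal/mol at ωB97M-V/def2-TZVP: the reaction energy shifts by -7.1 kcal/mol. In this class, with 396 steps counted, the shift has a median of -6.8 kcal/mol, eight of ten from -7.8 kcal/mol to -5.9 kcal/mol; among those counted, this step lies inside that span. With a further step of this class in hand, the estimate of the reaction energy at ωB97M-V/def2-TZVP is the value at M06-2X/def2-TZVP less 6.8 kcal/mol, give or take 1.0 kcal/mol, as far as that span reaches from the median; such a margin covers the move from one level to the other and says nothing of the error left at the second. This step by the rule: -77.2 kcal/mol less 6.8 kcal/mol comes to -84.0 kcal/mol; the calculation at ωB97M-V/def2-TZVP has -84.3 kcal/mol; 0.3 kcal/mol apart, inside the margin.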